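Let us begin with what you can read off the drawing. Here is the step, with labels on the reacting atoms: `COC(=O)[C@]1(NC(C)=O)C[C@H:3]2[C:7](=O)[O:5][C@@H:2]1[CH:1]=[CH:8]2>>O=[C:7]=[O:5].COC(=O)[C@]1(NC(C)=O)C[CH:3]=[CH:8][CH:1]=[CH:2]1`.

Look at the left side. You have a six-membered carbon ring, and a lactone bridge links C3 to C2. C2 carries the ring oxygen O5 and is bonded to the quaternary carbon, which bears the methyl ester and the acetamido group. C3 carries C7, the carbonyl carbon of the lactone, and is bonded to the ring's methylene group. C1 and C8 are the two ends of the ring's carbon-carbon double bond; C1 is bonded to C2, and C8 to C3.

Now the right side. You find carbon dioxide, built from C7, O5 and the carbonyl oxygen, and a six-membered ring with two double bonds, which still bears the ester and the acetamido group on its quaternary carbon. Two bonds break, C3-C7 and C2-O5. In the same step O5-C7 rises to a double bond, C3-C8 and C1-C2 each rise to a double bond, and C8-C1 drops to a single bond.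

As drawn, from left to right, this step is a retro-Diels-Alder loss of carbon dioxide from the bicyclic adduct of a 2-pyrone and an alkene.

You are going to follow the two breaking bonds, and for that you need a measure. By bond order is meant the Wiberg bond order in the IAO basis, by charge the IAO charge. You will want energies along the way as well. Barriers are counted from the minimum at the reactant end of the path; unless something else is named they are given in electronic energy, in the gas phase, at B3LYP-D3(BJ)/def2-SVP.

Start with C3-C7 and C2-O5, the two bonds that hold the bridge on the ring: 2% into the stretch of the path in which the bonds change, the electronic energy at B3LYP-D3(BJ)/def2-SVP in the gas phase stands at 9.5 kcal/mol above the minimum at the reactant end of the path; C3-C7 is 1.52 Å long (bond order 0.93), C2-O5 is 1.63 Å long (0.81).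

Do these two bonds break together, or one after the other? Along the path C2-O5 changes before C3-C7. Along the path the bonds change in one stage.

Where does each of the two reach the midpoint of its change? C2-O5 reaches half of its change at 37% of the stretch of the path in which the bonds change, and C3-C7 reaches half of its change at 61% of that stretch.

Where does the transition state lie? The transition state lies at 51% of that stretch.

And how high is it? The calculation puts the climb at a 29.9 kcal/mol barrier in electronic energy above the minimum at the reactant end of the path at B3LYP-D3(BJ)/def2-SVP in the gas phase. Beside it stands a 37.8 kcal/mol barrier in electronic energy above the minimum at the reactant end of the path at ωB97M-V/def2-TZVP//B3LYP-D3(BJ)/def2-SVP in the gas phase.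

Which of the two bonds has come further at that saddle point? At the transition state, C2-O5 is further along than C3-C7.

Would you call this transition state early, central or late? Judged by how far the bond changes have come at the transition state, 52% on average (under 40% early, over 60% late), the transition state is central; the per cent of the stretch says where it lies on the way, which is another measure.

Now go on with your eye on C3-C7 and C2-O5 once more: 98% into the stretch of the path in which the bonds change, the electronic energy at B3LYP-D3(BJ)/def2-SVP in the gas phase stands at 10.3 kcal/mol above the minimum at the reactant end of the path; C3-C7 is 2.37 Å long (bond order 0.09), C2-O5 is 2.52 Å long (0.02).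

The point at 98% of that stretch is not the path's end: its energy stands 19.9 kcal/mol above the minimum at the product end of the path. For the whole step, the calculation gives a reaction energy of -9.6 kcal/mol in electronic energy between the minima at the two ends of the path at B3LYP-D3(BJ)/def2-SVP in the gas phase.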